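`[RhH:1]<-1(<-[C-]#[O+])(<-[CH2:4]=[CH:2]1[C@@H]([C@@]1(O)C(C=C(OC)C(=O)[C@H]1O)=O)c1ccccc1)(<-[C-]#[O+])<-[P](C)(C)C`

My organic partner is a terminal alkene, held side-on on Rh1 through C2 and C4. C2 leads to a carbon with a phenyl group and a ring carrying hydroxyl groups, a methoxy group and ketones. Here is my step. `[RhH:1]<-1(<-[C-]#[O+])(<-[CH2:4]=[CH:2]1[C@@H]([C@@]1(O)C(C=C(OC)C(=O)[C@H]1O)=O)c1ccccc1)(<-[C-]#[O+])<-[P](C)(C)C>>[Rh:1](<-[C-]#[O+])([C@@H:2]([CH3:4])[C@@H]([C@@]1([C@@H](C(C(OC)=CC1=O)=O)O)O)c1ccccc1)(<-[P](C)(C)C)<-[C-]#[O+]` I read H1 as a hydride on Rh1. The ligands on Rh1 at the start include trimethylphosphine and two carbon monoxide ligands. By the drawing, C4-H1 forms, and Rh1-H1 and Rh1-C4 break. What happens here is an insertion of an alkene into a rhodium-hydrogen bond that gives the branched alkyl. The alkene starts turned across the bond from Rh1 to H1 and must line up on the way. At the end, Rh1 holds C2 by a sigma bond, and C4 is a methyl group carrying the former H1. The phosphine and the carbonyls stay on Rh1. The phenyl group and the ring stay untouched. Both geometries and energies stem from the neural network potential OrbMol v2. A forecast came before those numbers. The forecaster had the drawing, the type of step and a note on the start, and no number.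

The forecaster pictured the alkene lying in the equatorial plane of Rh1, with H1 axial and across the carbon-carbon axis. The forecaster reasoned that the alkene had to turn until C4 lay near H1, giving up much of the back-donation that held it in its preferred orientation, and that the barrier combined rotation with migration at a single saddle point. The forecaster also judged hydrogen an easy migrant, as its spherical orbital bonds in several directions at once. The estimate then went up a little, for the branched path set the metal on C2, beside a crowded carbon whose phenyl and ring pressed against the phosphine and carbonyls. For the product the forecaster pictured a square-planar secondary alkyl, where new sigma bonds replaced the hydride and the alkene hold, yet the metal lost a site and the alkyl was strained, which left the step only slightly downhill. The forecaster's saddle point was a tight four-centre shape, with H1 still firmly on Rh1 and still far from C4, an early transfer.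

I follow H1 first. It is the atom in motion. Rh1-H1 runs from 1.56 Å in the first minimum to 1.64 Å at the saddle. For Rh1-H1 at the saddle point the guess came to 1.63 Å, 0.01 Å too short. At the saddle point C4-H1 is 1.57 Å, in the second minimum 1.09 Å. For C4-H1 at the saddle point the forecast stood at 1.70 Å, 0.13 Å too long. Now I turn to the carbons. Rh1-C4 stands at 2.27 Å at the saddle. Rh1-C2 is 2.17 Å at the saddle point. C2-C4 runs from 1.39 Å in the first minimum to 1.42 Å at the saddle point and to 1.53 Å in the second minimum. I check the angles too. The angle C2-Rh1-H1 measures 78° in the transition state, and the angle Rh1-H1-C4 is 90° at the transition state.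

OrbMol v2 imitates ωB97M-V/def2-TZVPD; a small network taught at that level on similar steps corrected its electronic energies. I open the energies now. Barriers count from the starting form, as gas-phase electronic energy. This step has a 15.3 kcal/mol barrier. A single starting conformer stands behind the barrier. For the barrier the guess stood at 13.0 kcal/mol, 2.3 kcal/mol too low. The end lies 5.4 kcal/mol below the start. The guess of -2.0 kcal/mol for the end minus the start turned out 3.4 kcal/mol too high. I also read off a barrier of 20.7 kcal/mol for the way back. I take stock of the limits. Forms with the ligands rearranged were not computed. Zero-point energy is left out of the electronic energies, while a hydrogen moves in this step. The other steps of the cycle were not calculated.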